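`C/[CH:5]=[CH:7]\CO.N#Cc1ccc([C:2](=[O:1])[O:6][OH:4])cc1`

Study notes: one saddle point, several barriers. C5 carries a methyl group and C7 a hydroxymethyl group, and each of these two alkene carbons also keeps one hydrogen. On the other partner, O4 is the outer oxygen of the peroxy unit and holds H4. O6 joins O4 to the carbonyl carbon C2, O1 is the carbonyl oxygen, and C2 sits on a benzene ring that bears a cyano group.

The step as drawn: `C/[CH:5]=[CH:7]\CO.N#Cc1ccc([C:2](=[O:1])[O:6][OH:4])cc1>>C[C@H:5]1[C@@H:7](CO)[O:4]1.N#Cc1ccc([C:2]([OH:1])=[O:6])cc1`.

As drawn, from left to right, this step is an epoxidation of an alkene by a peracid (the Prilezhaev reaction).

Reading the two sides, C5-O4 and C7-O4 form, O4-O6 and O4-H4 break, and H4-O1 forms. C5-C7 drops to a single bond, C2-O1 drops to a single bond, and O6-C2 rises to a double bond.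

How high is the climb to this saddle point? And which number do I mean when I write "the barrier": which kind of energy, counted from where?

My reference point for these notes: here the level is ωB97M-V/def2-TZVP//B3LYP-D3(BJ)/def2-SVP in the gas phase, energies are told in electronic energy and a barrier is measured from the separated molecules, save where something else is named. The calculation arrives at a barrier that comes to 16.1 kcal/mol above the separated molecules, in electronic energy at ωB97M-V/def2-TZVP//B3LYP-D3(BJ)/def2-SVP in the gas phase.

Now I go through the kinds of energy, one at a time. The next kind along carries a barrier that comes to 16.0 kcal/mol above the separated molecules, in electronic energy with zero-point energy at ωB97M-V/def2-TZVP//B3LYP-D3(BJ)/def2-SVP in the gas phase.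

The enthalpy of activation is the heat content of the saddle point minus that of the starting molecules at constant pressure. For this step, the computed value is a barrier that comes to 15.9 kcal/mol above the separated molecules, in enthalpy at ωB97M-V/def2-TZVP//B3LYP-D3(BJ)/def2-SVP in the gas phase.

Free energy is the next entry, with a barrier that comes to 27.6 kcal/mol above the separated molecules, in free energy (harmonic, 1 atm) at ωB97M-V/def2-TZVP//B3LYP-D3(BJ)/def2-SVP in the gas phase. Changing the treatment of the low modes brings a barrier that comes to 29.1 kcal/mol above the separated molecules, in free energy (low modes after Grimme, 1 atm) at ωB97M-V/def2-TZVP//B3LYP-D3(BJ)/def2-SVP in the gas phase. The standard state is the last switch, and here the entry is a barrier that comes to 27.2 kcal/mol above the separated molecules, in free energy (low modes after Grimme, 1 M) at ωB97M-V/def2-TZVP//B3LYP-D3(BJ)/def2-SVP in the gas phase.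

Up to here the count has run from the separated molecules. What happens if the two partners are allowed to sit together as a complex, and the count starts there? The step then has a barrier that comes to 22.5 kcal/mol above the complex of the two partners, in electronic energy at ωB97M-V/def2-TZVP//B3LYP-D3(BJ)/def2-SVP in the gas phase. The matching entry with the low modes and standard state from above is a barrier that comes to 22.1 kcal/mol above the complex of the two partners, in free energy (low modes after Grimme, 1 M) at ωB97M-V/def2-TZVP//B3LYP-D3(BJ)/def2-SVP in the gas phase. How far apart do the two zeros lie? Counted from the complex of the two partners the barrier in electronic energy at B3LYP-D3(BJ)/def2-SVP in the gas phase is 10.2 kcal/mol higher than counted from the separated molecules. Keep basis-set superposition in mind: with a double-zeta basis, partners that sit close use each other's basis functions, so the complex and the saddle point both come out a few kcal/mol too low relative to the separated molecules.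

Where does the step lead? The path has a reaction energy of -63.9 kcal/mol between the minima at the two ends of the path, in electronic energy at B3LYP-D3(BJ)/def2-SVP in the gas phase. The step ends with a reaction energy of -63.2 kcal/mol between the minima at the two ends of the path, in electronic energy at ωB97M-V/def2-TZVP//B3LYP-D3(BJ)/def2-SVP in the gas phase.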